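Bonds to make and to break, read off the reaction as drawn: `CC(=O)[N-:4]/[N+:3](C)=[N:8]/C.COC[CH:5]=[CH2:2]>>COC[C@H:5]1[N:4](C(C)=O)[N:3](C)[N:8](C)[CH2:2]1`. The step drawn here, read from left to right, is a 1,3-dipolar cycloaddition of an azimine to an alkene.

Two bonds form, N8-C2 and N4-C5, and no bond breaks outright. What gives way is bond order: N8-N3 drops to a single bond, and C2-C5 drops to a single bond.

Now the partners. The azimine on the left is a chain of three nitrogens, N4, N3 and N8. N4 at one end carries the acetyl group and the formal negative charge. N3 in the middle carries a methyl group and the formal positive charge, and it is double-bonded to N8, the other end of the chain, which carries a methyl group of its own. Across that double bond the two methyl groups are drawn cis, which puts the N8 methyl trans to N4.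

The alkene on the right is a terminal one. C2 is the unsubstituted methylene end, with two hydrogens. C5 carries one hydrogen and the methoxymethyl group, and the ether oxygen in that group sits one carbon away from C5 and takes no part in the bond changes.

The pairing as drawn pairs the methyl-bearing end N8 with the methylene end C2, and the acetyl-bearing end N4 with the substituted carbon C5. N3 takes on no new bond.

What is new in the product is a neutral five-membered ring of three nitrogens in a row and two carbons, all its ring bonds single, with C5 now a stereocentre drawn in one configuration.

Barriers from the separated molecules, in electronic energy, in the gas phase, on geometries optimised at B3LYP-D3(BJ)/def2-SVP. This step's barrier reads 3.6 kcal/mol at B3LYP-D3(BJ)/def2-SVP and 12.2 kcal/mol at ωB97M-V/def2-TZVP, a move by +8.6 kcal/mol. That move has a median of +7.6 kcal/mol in its class (154 steps computed alike) and runs from +5.4 kcal/mol to +9.5 kcal/mol in eight of ten: this step lies inside that span. The barrier at B3LYP-D3(BJ)/def2-SVP with the class's median added came within 2.2 kcal/mol of the barrier at ωB97M-V/def2-TZVP in eight of ten or more of these steps: allow for as much on a next step of the class. Tried on this step: 11.2 kcal/mol expected, 12.2 kcal/mol found at ωB97M-V/def2-TZVP: off by 1.0 kcal/mol, inside the allowance.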